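Which bonds does the step `c1ccc([C:2]#[N+:8][CH2-:7])cc1.C[C:6]#[C:5]c1ccco1>>C[C:6]1=[C:5](c2ccco2)[C:2](c2ccccc2)=[N:8][CH2:7]1` make, between which labelled atoms, and what does each reacting atom carry on either side? A phenyl ring sits on C2 of the ylide `c1ccc([C:2]#[N+:8][CH2-:7])cc1`, and C2 is bonded to N8, which carries nothing beyond its links to C2 and C7. C7 is a methylene end with two hydrogens. The drawing puts a positive formal charge on N8 and a negative formal charge on C7. In the alkyne `C[C:6]#[C:5]c1ccco1`, C5 bears a furan ring through the ring carbon next to the ring oxygen, and C6 bears a methyl group. The step drawn here, read from left to right, is a 1,3-dipolar cycloaddition of a nitrile ylide to an alkyne.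

The ylide offers the three-atom chain C2, N8, C7, and the alkyne offers the two-atom unit C5, C6. Two bonds form and none breaks as drawn. C2-C5 is a new bond, joining the phenyl-bearing carbon of the ylide to the furan-bearing carbon of the alkyne. C7-C6 is the other new bond, joining the methylene end to the methyl-bearing carbon. The product `C[C:6]1=[C:5](c2ccco2)[C:2](c2ccccc2)=[N:8][CH2:7]1` is one neutral molecule with a five-membered ring made of C2, N8, C7, C6 and C5. C5-C6 is a triple bond in the alkyne and a double bond in the product. The carbon-nitrogen triple bond of the ylide appears as a double bond in the product, and the formal charges on N8 and C7 are gone.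

Electronic energies in the gas phase are used throughout; a reaction energy is the difference between the separate, relaxed molecules of the two sides; one set of geometries, optimised at B3LYP-D3(BJ)/def2-SVP, serves both levels. From B3LYP/def2-SVP to B3LYP-D3(BJ)/def2-SVP this step's reaction energy goes from -79.5 kcal/mol to -89.8 kcal/mol, a shift of -10.3 kcal/mol. Within the class, over 296 counted steps, the shift has its median at -7.3 kcal/mol; -9.4 kcal/mol to -5.8 kcal/mol holds eight of ten; this step is among those counted and lies under that span. On a further step of the class, the class's rule gives that step's reaction energy at B3LYP-D3(BJ)/def2-SVP as the one at B3LYP/def2-SVP less 7.3 kcal/mol, allowing 2.1 kcal/mol, as far as that span reaches from the median; the margin is on the shift between the two levels alone, not on how accurate either level is. On this step: -79.5 kcal/mol less 7.3 kcal/mol gives -86.8 kcal/mol; the value computed at B3LYP-D3(BJ)/def2-SVP is -89.8 kcal/mol, a gap of 3.0 kcal/mol, outside the margin.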